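Which bonds have to be made and broken in `CC(C)[S@@:7]([CH2:3][CH:6]=[CH2:5])=[N:2]C(=O)C#N>>CC(C)[S:7][N:2](C(=O)C#N)[CH2:5][CH:6]=[CH2:3]`? C5-N2 is the bond that forms and C3-S7 is the bond that breaks. Read along the three-carbon chain: on the left it hangs from S7 through C3, with C5 as the methylene end of the double bond to C6; on the right it hangs from N2 through C5, with C3 as the methylene end. So C6-C3 rises to a double bond and C5-C6 drops to a single bond. S7 and N2 remain joined, drawn double in the reactant and single in the product. The isopropyl group stays on sulfur, and the carbonyl group with its cyano group stays on nitrogen. As drawn, from left to right, this step is a [2,3] rearrangement of an allyl sulfilimine to an N-allyl sulfenamide.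

What has to be known next is a number, and a careful reader asks at once what that number belongs to. A barrier here is always a barrier at some level. The saddle point and the minima on both sides were optimised at B3LYP-D3(BJ)/def2-SVP in the gas phase, and every other level named here is a single point on those geometries. Three questions are open. How high is the barrier at the geometry's own level? What do the other levels give for this same saddle point? And how far does each of those numbers lie from the geometry's own? Energies are given in electronic energy at B3LYP-D3(BJ)/def2-SVP in the gas phase and a barrier is counted from the reactant at its lowest located minimum, unless something else is named.

The geometry's own level yields a barrier that comes to 14.7 kcal/mol in electronic energy above the reactant at its lowest located minimum at B3LYP-D3(BJ)/def2-SVP in the gas phase. What does a single point with the same basis set give? Here the calculation arrives at a barrier that comes to 16.4 kcal/mol in electronic energy above the reactant at its lowest located minimum at B3LYP/def2-SVP//B3LYP-D3(BJ)/def2-SVP in the gas phase. And with another functional and another basis set at once? That single point brings a barrier that comes to 21.2 kcal/mol in electronic energy above the reactant at its lowest located minimum at M06-2X/6-311+G(d,p)//B3LYP-D3(BJ)/def2-SVP in the gas phase. One question remains for that functional: what comes with its other basis set? The last single point has a barrier that comes to 23.6 kcal/mol in electronic energy above the reactant at its lowest located minimum at M06-2X/def2-TZVP//B3LYP-D3(BJ)/def2-SVP in the gas phase.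

The same saddle point sits between the same two minima, so the step as a whole can be asked about in the same order of levels. The geometry's own level has a reaction energy that comes to -23.9 kcal/mol in electronic energy between the reactant and the product, each at its lowest located minimum at B3LYP-D3(BJ)/def2-SVP in the gas phase. The single point with the same basis set comes with a reaction energy that comes to -25.2 kcal/mol in electronic energy between the reactant and the product, each at its lowest located minimum at B3LYP/def2-SVP//B3LYP-D3(BJ)/def2-SVP in the gas phase. Next stands a reaction energy that comes to -21.4 kcal/mol in electronic energy between the reactant and the product, each at its lowest located minimum at M06-2X/6-311+G(d,p)//B3LYP-D3(BJ)/def2-SVP in the gas phase. The last single point carries a reaction energy that comes to -17.9 kcal/mol in electronic energy between the reactant and the product, each at its lowest located minimum at M06-2X/def2-TZVP//B3LYP-D3(BJ)/def2-SVP in the gas phase.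

Back to the saddle point and to the third question, with each single point held against the geometry's own level. Taking the levels in the order used so far, going from B3LYP-D3(BJ)/def2-SVP to B3LYP/def2-SVP//B3LYP-D3(BJ)/def2-SVP, in electronic energy in the gas phase, raises the barrier, counted from the reactant at its lowest located minimum, by 1.7 kcal/mol. For the next single point, going from B3LYP-D3(BJ)/def2-SVP to M06-2X/6-311+G(d,p)//B3LYP-D3(BJ)/def2-SVP, in electronic energy in the gas phase, raises the barrier, counted from the reactant at its lowest located minimum, by 6.5 kcal/mol. And for the last one, going from B3LYP-D3(BJ)/def2-SVP to M06-2X/def2-TZVP//B3LYP-D3(BJ)/def2-SVP, in electronic energy in the gas phase, raises the barrier, counted from the reactant at its lowest located minimum, by 8.9 kcal/mol.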